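The forecaster's first thought on seeing the structures concerns the step as drawn: `COC(=O)[C:1]1=[C:7](OC(C)=O)[C@H:6]2[CH:11]=[CH:10][C@@H:5]1[CH2:8][CH2:2]2>>COC(=O)[c:1]1[c:7](OC(C)=O)[cH:6][cH:11][cH:10][cH:5]1.[CH2:8]=[CH2:2]`. The step drawn here, read from left to right, is a retro-Diels-Alder loss of an alkene from a bicyclooctadiene to an arene. In the reactant, C5 and C6 are the bridgeheads, and a two-carbon bridge of C8 and C2 spans them. C5 is also bonded to C1 and C10, and C6 to C7 and C11. C1 bears the ester group and C7 the acetoxy group. C7-C1 and C10-C11 are drawn as double bonds. Two bonds break, C6-C2 and C5-C8. C8-C2 rises to a double bond in the ethylene that leaves, and the remaining carbons make up the arene, with the ester and acetoxy groups on neighbouring ring carbons.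

The forecaster reasoned that the new arene ring would supply the driving force. It reasoned that the reaction would be strongly exergonic, and it concluded that the transition state should be early. At that point the ring would not yet be planar, and its arene character should be only partly developed. The forecaster pictured the two breaking bonds stretched only moderately past the loss of significant overlap. The ester and acetoxy groups were thought to perturb the symmetry slightly. The forecaster guessed that C5-C8 beside the ester-bearing C1 would stretch marginally more than C6-C2. Both groups were expected to lower the barrier somewhat against a bare bicyclic parent. The forecaster reasoned that they would stabilize the partly delocalized ring at the transition state. The forecaster argued that the entropy gained on releasing ethylene should help the free-energy barrier as well. The forecaster judged the height of the barrier from these two contributions.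

Geometry comes next in the optimised structures. The calculation takes C6-C2 from a C6-C2 distance of 1.58 Å at the reactant end of the path to a C6-C2 distance of 2.15 Å at the transition state. The forecast of 2.22 Å for C6-C2 is 0.07 Å longer than the calculated value and counts as a hit. The other bridge bond runs from a C5-C8 distance of 1.57 Å at the reactant end of the path to a C5-C8 distance of 2.07 Å at the transition state. The forecast of 2.27 Å for C5-C8 is 0.20 Å longer than the calculated value. Compared directly, C6-C2 at the transition state, 2.15 Å, is longer than C5-C8, 2.07 Å. The guess that C5-C8 would stretch marginally more than C6-C2 does not hold.

How much of each bond remains is a matter of electron distribution, and bond orders are Wiberg bond orders in the IAO basis and charges are IAO charges, at B3LYP-D3(BJ)/def2-SVP. The bridgehead C6 shows -0.13 e on C6 at the reactant end of the path and -0.13 e on C6 at the transition state. Its partner C5 shows -0.11 e on C5 at the reactant end of the path and -0.09 e on C5 at the transition state. In the bridge, the computed values are -0.23 e on C8 at the reactant end of the path and -0.27 e on C8 at the transition state. The neighbouring bridge carbon has -0.23 e on C2 at the reactant end of the path and -0.26 e on C2 at the transition state.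

The ring and the departing pair of carbons are the next place to look. The two bonds drawn double in the reactant stand at a C7-C1 bond order of 1.50 and a C10-C11 bond order of 1.67. The ring bonds at C6 have a C6-C7 bond order of 1.20 and a C6-C11 bond order of 1.21. On the side of C5 stand a C1-C5 bond order of 1.16 and a C5-C10 bond order of 1.21. The departing pair has a C8-C2 bond order of 1.43.

The bridge bonds themselves remain. The bond order of C6-C2 at the transition state, 0.44, and that of C5-C8, 0.49, are about the same. C6-C2 has made 53% of its change in bond order at the transition state, and C5-C8 has made 49% of its change in bond order. The two breaking bonds have made 51% of their change in bond order on average, with a synchronicity of 0.96 at the transition state. As to where the transition state stands on the path, the blind forecast that the transition state would be early does not hold: the transition state is central. The path has a single stage.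

Energies come last. What follows is free energy (low modes after Grimme, 1 M) at ωB97M-V/def2-TZVP on geometries from B3LYP-D3(BJ)/def2-SVP in the gas phase wherever nothing else is named, with each barrier counted from the minimum at the reactant end of the path. For the whole step the calculation gives a -5.0 kcal/mol reaction energy in free energy (low modes after Grimme, 1 M) between the minima at the two ends of the path at ωB97M-V/def2-TZVP//B3LYP-D3(BJ)/def2-SVP in the gas phase. The climb to the transition state comes out as a barrier of 32.4 kcal/mol in free energy (low modes after Grimme, 1 M) above the minimum at the reactant end of the path at ωB97M-V/def2-TZVP//B3LYP-D3(BJ)/def2-SVP in the gas phase. The blind forecast of 34.0 kcal/mol for the barrier in free energy (low modes after Grimme, 1 M) above the minimum at the reactant end of the path at ωB97M-V/def2-TZVP//B3LYP-D3(BJ)/def2-SVP in the gas phase lies 1.6 kcal/mol over the calculated value and counts as a hit.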